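Two bonds have to break in `O=[C:9]1[O:10][C@@H:3]2[CH:6]=[CH:8][C@@:1]1(F)[CH:7]=[C:2]2c1ccco1>>O=[C:9]=[O:10].F[c:1]1[cH:8][cH:6][cH:3][c:2](-c2ccco2)[cH:7]1`: C1-C9 and C3-O10. As drawn, from left to right, this step is a retro-Diels-Alder loss of carbon dioxide from the bicyclic adduct of a 2-pyrone and an alkyne. The left side is a single molecule, a bicyclic lactone with C1 and C3 as its bridgeheads. Three bridges span these two atoms: the ester bridge of C9 and O10, the alkene bridge of C8 and C6, and the alkene bridge of C7 and C2. C1 carries a fluorine atom besides its bond to C9, and C3 carries a hydrogen atom besides its bond to O10. C2, the alkene carbon bonded to C3, carries a furan ring, attached through the furan carbon next to the ring oxygen. The right side holds two molecules. One is carbon dioxide, built from C9, O10 and the carbonyl oxygen of the lactone; C9-O10 rises to a double bond there. The other is a benzene ring with the fluorine atom on C1 and the furan ring on C2, the two substituents meta to each other across C7. No pair of atoms that stands apart on the left is bonded on the right. C1-C8, C1-C7, C6-C3 and C3-C2, drawn single on the left, gain double-bond character in the benzene ring. C8-C6 and C7-C2, drawn double on the left, become bonds of that ring. Both reaction energies are differences between the separate, relaxed molecules of the two sides, product side less reactant side; everything here is at B3LYP-D3(BJ)/def2-SVP in the gas phase, the geometries and harmonic frequencies too; the class is one in which one molecule becomes two. This step's reaction energy: -51.0 kcal/mol in electronic energy, -52.7 kcal/mol with zero-point energy; the correction is -1.7 kcal/mol. The correction is a change in zero-point energy, the energy that every vibration keeps even at absolute zero: one molecule ends as two, so some vibrations have turned into free motion, and the product side holds less zero-point energy. For the 8,144 computed steps of whatever class in which one molecule becomes two, the largest with 24 non-hydrogen atoms, around a median of -3.8 kcal/mol, four in five of the corrections lie from -5.0 kcal/mol to -2.4 kcal/mol; a step of an unknown class can go by this: take 3.8 kcal/mol off its electronic reaction energy, give or take 1.4 kcal/mol. The 367 steps counted for this class have their median correction at -2.1 kcal/mol, and four in five of the corrections lie between -2.4 kcal/mol and -1.6 kcal/mol; the step told here stands inside that range. On a further step of the class the estimate of the reaction energy with zero-point energy is its electronic reaction energy less 2.1 kcal/mol, give or take 0.5 kcal/mol, that range's farthest reach from its median; such a margin covers the correction alone and says nothing of how accurate either reaction energy is. For this step the coarser estimate is -54.8 kcal/mol, the computed value -52.7 kcal/mol: 2.1 kcal/mol away, outside the coarser rule's margin of 1.4 kcal/mol. The class's rule, worked likewise: -51.0 kcal/mol less 2.1 kcal/mol gives -53.1 kcal/mol, 0.4 kcal/mol from the computed -52.7 kcal/mol, inside the class's margin of 0.5 kcal/mol; the nearer estimate is the class's.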